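Six atoms make up the ring in which the bonds change, the ring of the reacting atoms at the saddle point of this step: `CS(=O)(=O)n1[cH:6][cH:5][cH:8][cH:1]1.CC/[CH:9]=[N:7]/C>>CC[C@@H:9]1[C@H:6]2N(S(C)(=O)=O)[C@H:1]([CH:8]=[CH:5]2)[N:7]1C`. C6, C5, C8 and C1 are the four carbons of the five-membered ring of `CS(=O)(=O)n1cccc1`, whose nitrogen carries the methylsulfonyl group. C9 and N7 are the carbon and the nitrogen of the double bond in `CC/C=N/C`.

The step drawn here, read from left to right, is a hetero-Diels-Alder reaction of a diene with a heterodienophile.

Which bonds change on the way to `CC[C@@H:9]1[C@@H:6]2[CH:5]=[CH:8][C@H:1]([N:7]1C)N2S(C)(=O)=O`? C6-C9 and C1-N7 are the two new bonds. C9-N7 drops to a single bond, and so do C6-C5 and C8-C1, while C5-C8 rises to a double bond. The nitrogen with the methylsulfonyl group ends up as a bridge between C6 and C1. The transition state is endo.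

At which level was this structure found? The geometry of the saddle point, like those of the minima on both sides, was optimised at B3LYP-D3(BJ)/def2-SVP. Every other level here is a single point on those geometries.

What stays open is the energy. How high is this saddle point at each level, and how far does its barrier differ from one level to another? Energies are given in electronic energy at B3LYP-D3(BJ)/def2-SVP in the gas phase and a barrier is counted from the separated molecules, unless something else is named.

What does each step away from the geometry's own level do to the barrier? One single point changes the basis set alone. Set against B3LYP-D3(BJ)/def2-SVP, B3LYP-D3(BJ)/def2-TZVP//B3LYP-D3(BJ)/def2-SVP raises the barrier, counted from the separated molecules, by 5.8 kcal/mol; both barriers are in electronic energy in the gas phase. The next stays on that basis set. Set against B3LYP-D3(BJ)/def2-SVP, M06-2X/def2-TZVP//B3LYP-D3(BJ)/def2-SVP raises the barrier, counted from the separated molecules, by 5.8 kcal/mol; both barriers are in electronic energy in the gas phase. The last returns to the basis set of the optimisation. Set against B3LYP-D3(BJ)/def2-SVP, PBE0-D3(BJ)/def2-SVP//B3LYP-D3(BJ)/def2-SVP lowers the barrier, counted from the separated molecules, by 2.8 kcal/mol; both barriers are in electronic energy in the gas phase.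

What, then, are the barriers themselves? In the calculation, on the geometries optimised at B3LYP-D3(BJ)/def2-SVP, the saddle point's and those of the minima on both sides, the barrier in electronic energy above the separated molecules in the gas phase comes to 32.4 kcal/mol at B3LYP-D3(BJ)/def2-SVP, 38.2 kcal/mol at B3LYP-D3(BJ)/def2-TZVP, 38.2 kcal/mol at M06-2X/def2-TZVP and 29.6 kcal/mol at PBE0-D3(BJ)/def2-SVP.

And what separates the two sides of the step at each of these levels? At the geometry's own level, the step has a 3.8 kcal/mol reaction energy in electronic energy between the separate, relaxed molecules of the two sides at B3LYP-D3(BJ)/def2-SVP in the gas phase. Among the single points, one returns a 12.0 kcal/mol reaction energy in electronic energy between the separate, relaxed molecules of the two sides at B3LYP-D3(BJ)/def2-TZVP//B3LYP-D3(BJ)/def2-SVP in the gas phase. A second returns a 6.2 kcal/mol reaction energy in electronic energy between the separate, relaxed molecules of the two sides at M06-2X/def2-TZVP//B3LYP-D3(BJ)/def2-SVP in the gas phase. The third returns a -3.9 kcal/mol reaction energy in electronic energy between the separate, relaxed molecules of the two sides at PBE0-D3(BJ)/def2-SVP//B3LYP-D3(BJ)/def2-SVP in the gas phase.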